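Look at the groups on the reacting atoms in this step: `Br[C:3]#[CH:9].Br[B:5](Br)[Br:7]>>Br/[C:3](=[CH:9]/[Br:7])[B:5](Br)Br`. As drawn, from left to right, this step is a haloboration of an alkyne, boron and the halogen adding to one side over four centres. What does each molecule bring? The first molecule, `[CH:9]#[C:3]Br`, is an alkyne: C3 carries a bromine atom and C9 carries a hydrogen atom. The second, `Br[B:5](Br)[Br:7]`, is boron tribromide, with three bromine atoms on B5, one of them labelled Br7. Which bonds change, then? You can read them off the labels: B5-Br7 breaks, C3-B5 forms and C9-Br7 forms. And what is new in the product, `[Br:7]/[CH:9]=[C:3](/Br)[B:5](Br)Br`? You now have an alkene, with C3-C9 drawn as a double bond where the alkyne had a triple bond. C3 bears its bromine atom and the boron, which has two bromine atoms left, while C9 bears Br7 and its hydrogen atom. Counted from the separated molecules: electronic energies, gas phase, geometries from B3LYP-D3(BJ)/def2-SVP throughout. -8.6 kcal/mol: by so much this step's barrier moves from B3LYP/def2-SVP, 22.6 kcal/mol, to B3LYP-D3(BJ)/def2-SVP, 14.0 kcal/mol. The 53 steps of its class computed alike show -8.0 kcal/mol in the median for that change, eight of ten between -10.4 kcal/mol and -6.1 kcal/mol: this step lies inside that span. For a next step of this class computed alike, add the class's median to its barrier at B3LYP/def2-SVP and allow 2.4 kcal/mol either way for the barrier at B3LYP-D3(BJ)/def2-SVP: the sum lay that near in eight of ten or more of the steps counted. This step's own barriers, 22.6 kcal/mol at B3LYP/def2-SVP and 14.0 kcal/mol at B3LYP-D3(BJ)/def2-SVP, differ by 8.6 kcal/mol; once the median is added the distance is 0.6 kcal/mol (the sum: 14.6 kcal/mol): within the allowance. This step is itself among the 53 steps counted.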